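`CC(=O)[N-:1]/[N+:6](C)=[N:5]/C(F)(F)F.C[CH:7]=[CH2:3]>>CC(=O)[N:1]1[N:6](C)[N:5](C(F)(F)F)[CH2:3][C@@H:7]1C`

`CC/[N:5]=[N+:6](\C)[N-:1]C(C)=O.C[CH:7]=[CH2:3]>>CC[N:5]1[N:6](C)[N:1](C(C)=O)[C@@H:7](C)[CH2:3]1`

Read from left to right, both reactions drawn here are of one class: each is a 1,3-dipolar cycloaddition of an azimine to an alkene.

The two structures differ at one position: the trifluoromethyl group on N5 of the trifluoromethyl member stands as an ethyl group on N5 of the ethyl member. Each azimine is an open chain of three nitrogen atoms, N1, N6 and N5. N1 carries an acetyl group and the formal negative charge; the central atom N6 carries a methyl group and the formal positive charge, and is joined to N5 by a double bond. The partner in both members is propene, whose double bond C3-C7 joins a terminal methylene carbon, C3, to C7, the carbon that bears the methyl group. In both reactions two bonds form, N5-C3 and N1-C7, and no bond is drawn as breaking. N5-N6 drops to a single bond, and C3-C7 drops to a single bond. The varied group sits directly on a reacting atom: N5 is one end of the nitrogen chain and one end of the new N5-C3 bond. Each product is a saturated five-membered ring of N1, N6, N5, C3 and C7, with the acetyl group on N1, a methyl group on N6, a methyl group on C7, and the varied group on N5.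

Every barrier below is an electronic energy in the gas phase; both levels use one set of geometries, optimised at B3LYP-D3(BJ)/def2-SVP; no lower barrier is named where the two lie within 1.0 kcal/mol; both members' barriers are counted from the separated molecules. The members are compared by their exo transition states, and the endo ones are left out.

At B3LYP/def2-SVP the calculation gives 17.2 kcal/mol for the trifluoromethyl member and 16.9 kcal/mol for the ethyl member, a gap of 0.3 kcal/mol: too close to call.

At B3LYP-D3(BJ)/def2-SVP the barrier is 7.9 kcal/mol for the trifluoromethyl member and 6.8 kcal/mol for the ethyl member; between the two lies a gap of 1.1 kcal/mol, the ethyl member being the lower.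

Between B3LYP/def2-SVP and B3LYP-D3(BJ)/def2-SVP the two barriers move by -9.3 kcal/mol (the trifluoromethyl member) and -10.1 kcal/mol (the ethyl member): the gap (the ethyl member's barrier less the trifluoromethyl member's) goes from -0.3 kcal/mol to -1.1 kcal/mol and so moves by 0.8 kcal/mol.

For the 133 pairs counted in this class, which 124 reactions make up, a gap moves by 0.5 kcal/mol in the median where a barrier moves by 10.1 kcal/mol (sizes alone), and by 0.9 kcal/mol or less in eight pairs of ten; taken over the 68 pairs whose gap is called at B3LYP/def2-SVP: the same order at B3LYP-D3(BJ)/def2-SVP in 58, the other order in none, too close to call in 10; this pair is among those counted.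

With a further pair of the class in view, carry the gap over from B3LYP/def2-SVP to B3LYP-D3(BJ)/def2-SVP unchanged and allow 0.9 kcal/mol, which covers eight cases of ten; the barriers themselves move at least twice as far: 10.1 kcal/mol in the median against 0.5 kcal/mol; these numbers are on the change of level alone, not on how true either level is.

With 0.8 kcal/mol, the move of this pair's gap lies within the allowance of 0.9 kcal/mol; too close to call at B3LYP/def2-SVP, the pair's order is called at B3LYP-D3(BJ)/def2-SVP: the ethyl member has the lower barrier.

How often such an estimate holds was counted on some computed cases of the class; for further cases it may hold less often.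

Outside that comparison, on the same geometries, the more reliable ωB97M-V/def2-TZVP gives barriers of 15.7 kcal/mol for the trifluoromethyl member and 13.6 kcal/mol for the ethyl member.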